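A: The forecaster had the drawn structures, the bonds that change and the question put to it, and it had no number of the calculation. The step as drawn is `c1(NC(c2ccc(-[c:11]3[n:7][n:2][c:1](C)[n:9][n:5]3)cc2)=O)c(nccn1)/C(S)=N/C.[C@@H]12C[C@@H](CC1)[CH:8]=[CH:3]2>>[N:7]1=[N:2][C@@:1]2([C@H:3]3[C@H:8]([C@@H]4CC[C@H]3C4)[C@@:11]1(c1ccc(C(Nc3nccnc3/C(=N/C)S)=O)cc1)[N:5]=[N:9]2)C`

B: What can anyone read off that drawing?

A: The substrate carries a six-membered ring of four nitrogens and two carbons. C1 bears a methyl group. C11 bears an aryl ring, and that ring carries an amide group. The norbornene brings the double bond C8-C3. The bonds C11-C8 and C1-C3 form.

A: As drawn, the step is a cycloaddition of an alkene to a tetrazine, as far as the bicycle that still holds nitrogen.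

B: What did the forecaster make of the height of the barrier?

A: It reasoned that the four ring nitrogens would lower the acceptor orbital of the tetrazine. It thought norbornene a reactive alkene. It thought that some other alkenes would be more reactive. It expected the tetrazine to pay a price for giving up the special stability of its ring. It argued that the large substrate would offer a broad surface for contact and that this contact should add to the barrier. It judged the height of the barrier from these points.

B: And the geometry of the saddle point?

A: The forecaster pictured an early to middling transition state. It expected C1-C3 to be slightly shorter than C11-C8. It reasoned that the small methyl group on C1 would let the alkene approach there with little hindrance. It argued that the aryl ring on C11 should prefer to stay conjugated with the tetrazine. It thought that charge and spin density developing at C11 could spread into that ring and on to its amide group.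

B: Where do the numbers come from?

A: The neural network potential OrbMol v2 gave structures and energies. The potential stands in for ωB97M-V in def2-TZVPD. Energies and geometries both include a correction from a small network taught on related steps at the potential's target DFT level. Gas-phase electronic energy is meant, measured from the partners' complex.

B: How high is the barrier?

A: The calculation returns a barrier of 15.2 kcal/mol. The blind guess of 16.0 kcal/mol for the barrier proved 0.8 kcal/mol too high. A single arrangement and conformer of the partners was followed, and a lower one is not ruled out.

B: What lies on the product side?

A: The step has a -21.9 kcal/mol reaction energy, from one end of the path to the other. The product has C11-C8 at 1.56 Å at the product end of the path and C1-C3 measuring 1.55 Å in the path's last minimum.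

B: What about the bonds at the transition state?

A: For these, the charges and the Wiberg bond orders are from GFN2-xTB. The two forming bonds show a bond order of 0.27 for C11-C8 at the transition state and a bond order of 0.30 for C1-C3. Between the alkene carbons stands a bond order of 1.51 for C8-C3.

B: And inside the ring?

A: Around C11 the ring shows a bond order of 1.25 for C11-N7 and a bond order of 1.21 for C11-N5. Around C1 it shows a bond order of 1.25 for N2-C1 and a bond order of 1.22 for C1-N9. The two nitrogen pairs show a bond order of 1.52 for N7-N2 and a bond order of 1.55 for N9-N5.

B: Now the distances. What of the bond at the aryl carbon?

A: The optimised structure shows a C11-C8 separation of 2.19 Å at the transition state. The guess of 2.28 Å for C11-C8 ended up 0.09 Å too long.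

B: And the bond at the methyl carbon?

A: The same structure has a C1-C3 separation of 2.15 Å at the saddle. The guess of 2.21 Å for C1-C3 lay 0.06 Å too long.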